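What the forecaster could see: the structures, the bonds that change, the level, the medium and what was asked. What it could not see: any number of the calculation.

The step as drawn: `FC(F)(F)c1cccc[n:3]1.FC(F)(F)[C:7](=[O:6])[O:8][OH:2]>>FC(F)(F)c1cccc[n+:3]1[O-:2].FC(F)(F)[C:7]([OH:6])=[O:8]`.

The step drawn here, read from left to right, is an oxidation of a pyridine at nitrogen to its N-oxide by a peracid.

Partner A is `FC(F)(F)c1cccc[n:3]1`, which bears N3, and partner B is `[O:6]=[C:7]([O:8][OH:2])C(F)(F)F`, which bears O2, H2, O6, C7 and O8.

In partner A the trifluoromethyl group sits on the ring carbon next to N3. In partner B, O2 carries H2 and is bonded to O8. O8 is bonded to C7, which carries a second trifluoromethyl group and is double-bonded to O6. Reading the two sides: N3-O2 forms, O2-O8 breaks, O2-H2 breaks and H2-O6 forms. O8-C7 rises to a double bond and C7-O6 drops to a single bond.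

The forecaster reasoned that the trifluoromethyl group on C7 should pull density from the peroxide unit and make O2 a better electrophile. The forecaster reasoned that the trifluoromethyl group beside N3 would drain the nitrogen lone pair and force partner B off the ideal line of approach. These two effects would push in opposite directions. The forecaster judged the weakened nitrogen to be the more serious problem. The forecaster argued that bringing two molecules together should add an entropic cost on top. The forecaster concluded with a barrier estimate from these arguments. The forecaster expected the weak nucleophile to leave N3-O2 fairly well developed at the transition state. The forecaster reasoned that H2 would still be essentially bonded to O2, with O2-H2 only slightly lengthened. Overall the forecaster expected a central transition state.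

Now the calculation. The path runs in one stage, with a single imaginary frequency of 383i cm-1.

The optimised structure has N3-O2 measuring 1.80 Å at the transition state, with N3-O2 measuring 1.28 Å at the product end of the path for comparison. The blind forecast of 1.90 Å for N3-O2 at the transition state turned out 0.10 Å too long, which counts as a hit.

Then the hydrogen: the calculation has O2-H2 measuring 1.01 Å at the reactant end of the path and O2-H2 measuring 1.01 Å at the transition state. The forecast of 1.02 Å for O2-H2 turned out 0.01 Å too long, which counts as a hit.

The peroxide link runs from O2-O8 measuring 1.43 Å at the reactant end of the path to O2-O8 measuring 1.90 Å at the transition state. The bond being made to H2 shows H2-O6 measuring 1.65 Å, against H2-O6 measuring 1.00 Å at the product end of the path.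

Bond orders next. Bond orders are Wiberg bond orders in the IAO basis and charges are IAO charges, at B3LYP-D3(BJ)/def2-SVP. The bond order of O2-H2 at the transition state, 0.71, is larger than that of O2-O8, 0.43, and the bond order of N3-O2 at the transition state, 0.50, is larger than that of H2-O6, 0.15. Now how far each bond has come. O2-O8 stands at 55% of its change in bond order at the transition state, while N3-O2 stands at 37% of its change in bond order. For the hydrogen, O2-H2 stands at 0% of its change in bond order and H2-O6 stands at 20% of its change in bond order. On average the four forming and breaking bonds stand at 28% of their change in bond order. The blind forecast that the transition state would be central does not hold: the saddle point is early.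

Charge moves between the molecules as well: partner A has given up 0.45 e of charge at the transition state and partner B has taken up 0.45 e of charge at the transition state.

Energies last. Unless the sentence names something else, read every energy as free energy (low modes after Grimme, 1 M) at ωB97M-V/def2-TZVP on geometries from B3LYP-D3(BJ)/def2-SVP in the gas phase and every barrier as measured from the separated molecules. Across the whole step the calculation has a reaction energy of -19.3 kcal/mol in free energy (low modes after Grimme, 1 M) between the separate, relaxed molecules of the two sides at ωB97M-V/def2-TZVP//B3LYP-D3(BJ)/def2-SVP in the gas phase. Split into distortion and interaction, the 1.5 kcal/mol of electronic energy to distort partner A, the 32.1 kcal/mol of electronic energy to distort partner B and the electronic interaction energy of -25.4 kcal/mol between them add up to the barrier of 8.2 kcal/mol in electronic energy above the separated molecules at B3LYP-D3(BJ)/def2-SVP in the gas phase.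

Now the height itself. With the saddle point and the minima on both sides kept as optimised at B3LYP-D3(BJ)/def2-SVP, the barrier in free energy (low modes after Grimme, 1 M) above the separated molecules in the gas phase comes to 19.5 kcal/mol at B3LYP-D3(BJ)/def2-SVP, 18.8 kcal/mol at B3LYP-D3(BJ)/6-31G(d), 21.8 kcal/mol at B3LYP-D3(BJ)/def2-TZVP, 31.8 kcal/mol at M06-2X/6-31G(d) and 30.3 kcal/mol at ωB97M-V/def2-TZVP. The blind forecast of 27.0 kcal/mol for the barrier in free energy (low modes after Grimme, 1 M) above the separated molecules at ωB97M-V/def2-TZVP//B3LYP-D3(BJ)/def2-SVP in the gas phase turned out 3.3 kcal/mol too low.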